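In `CO[C:4]1=[CH:1][C:8](=O)[C@H:7]1c1ccco1` a methoxy group sits on C4 and a furan ring on C7, attached through the ring carbon next to its oxygen; C8 is a carbonyl carbon, and C1 and C7 each carry one hydrogen. On the other side of the arrow stands `CO/[C:4]([CH:1]=[C:8]=O)=[CH:7]\c1ccco1`. As drawn, from left to right, this step is an electrocyclic ring opening of a cyclobutenone to a vinylketene. The reactant's ring has four atoms, all carbon, in the sequence C4, C1, C8, C7. Its drawn carbon-carbon double bond joins C4 and C1, and the ring carbon C7, flanked by C4 and the carbonyl carbon C8, is a stereocentre as drawn. The product is an open chain. The C8-C7 bond breaks, and that is the one bond drawn as gone; no pair of atoms is newly joined. The C1-C4 bond drops to a single bond. C8-C1 rises to a double bond, and C8 becomes the central carbon of the ketene, doubly bonded to C1 and to its oxygen. C4-C7 rises to a double bond as well, C7 is now an alkene carbon bearing the furan ring and its hydrogen, and the product has no stereocentre at this atom. As drawn, the single bond from C1 to the methoxy-bearing C4 stands between the two new double bonds.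

Each reaction energy is taken between the minima at the two ends of the path; the geometries come from B3LYP-D3(BJ)/def2-SVP and stay the same at both levels; the comparison is of electronic energies in the gas phase. The reaction energy of this step is -0.4 kcal/mol at B3LYP-D3(BJ)/def2-SVP, -2.0 kcal/mol at B3LYP-D3(BJ)/def2-TZVP, a shift of -1.6 kcal/mol. In this class, with 127 steps counted, the median shift is -1.7 kcal/mol and eight of ten fall between -2.2 kcal/mol and -1.0 kcal/mol; this step, one of those counted, lies inside that span. Given a further step of the class, the class's rule gives its reaction energy at B3LYP-D3(BJ)/def2-TZVP as the one at B3LYP-D3(BJ)/def2-SVP less 1.7 kcal/mol, give or take 0.7 kcal/mol, as far as that span reaches from the median; what the margin covers is the shift's spread among the counted steps, not the error of either level. This step by the rule: -0.4 kcal/mol less 1.7 kcal/mol comes to -2.1 kcal/mol; at B3LYP-D3(BJ)/def2-TZVP the calculation gives -2.0 kcal/mol, 0.1 kcal/mol away, inside the margin. This step's reaction energy is better taken from ωB97M-V/def2-TZVP, which on the same geometries gives +3.5 kcal/mol. In electronic energy the path therefore ends above its start, not below.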